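For `C[C@:7]1(c2ccc(C#N)cc2)[CH:9]=[CH:8][CH2:2][S:3]1(=O)=O>>C/[C:7](c1ccc(C#N)cc1)=[CH:9]/[CH:8]=[CH2:2].O=[S:3]=O`, which bonds have to be made and broken, and what stands on each side of the step?

The bonds to break are C7-S3 and C2-S3, the two bonds that hold S3 in the ring. The step drawn here, read from left to right, is a cheletropic loss of sulfur dioxide from a 3-sulfolene to a diene.

The reactant `C[C@:7]1(c2ccc(C#N)cc2)[CH:9]=[CH:8][CH2:2][S:3]1(=O)=O` is a cyclic sulfone with a five-membered ring, which runs C7, C9, C8, C2, S3. S3 carries two oxo oxygens, and its carbon partners are C7 and C2. C7 is a stereocentre: it bears a methyl group, a para-cyanophenyl group, S3 and C9. C9 and C8 each carry one hydrogen and share the double bond of the ring. C2 is a methylene carbon between C8 and S3.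

The product side holds two separate molecules. One is the open-chain diene `[CH2:2]=[CH:8]/[CH:9]=[C:7](/C)c1ccc(C#N)cc1`, whose diene unit runs C2, C8, C9, C7. The other is sulfur dioxide `O=[S:3]=O`, in which S3 is bonded to two oxygens and to no carbon. Along the carbon chain, C7-C9 rises to a double bond, C8-C2 rises to a double bond, and C9-C8 drops to a single bond. The new bonds of the product side thus lie between atoms that are already neighbours in the ring. C2 is now the terminal methylene carbon of the diene. C7, at the other end of the unit, is an alkene carbon and no longer a stereocentre. The drawing places the methyl group and C8 trans across the C7-C9 double bond.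

Electronic energies in the gas phase are used throughout; one set of geometries, optimised at B3LYP-D3(BJ)/def2-SVP, serves both levels; a reaction energy is the difference between the separate, relaxed molecules of the two sides. The reaction energy of this step is 12.6 kcal/mol at M06-2X/def2-TZVP, 13.7 kcal/mol at ωB97M-V/def2-TZVP: a shift of +1.1 kcal/mol. Within the class, over 493 counted steps, the shift has a median of +0.8 kcal/mol, eight of ten from +0.4 kcal/mol to +1.5 kcal/mol; this step, one of those counted, lies inside that span. As to a further step of the class, the reaction energy at ωB97M-V/def2-TZVP is estimated as the one at M06-2X/def2-TZVP plus 0.8 kcal/mol, allowing 0.7 kcal/mol (how far the span above reaches from its median); it is the shift's spread that the margin measures: how near either level comes to the true value is another matter. This step by the rule: 12.6 kcal/mol plus 0.8 kcal/mol comes to 13.4 kcal/mol, against 13.7 kcal/mol at ωB97M-V/def2-TZVP; 0.3 kcal/mol apart, inside the margin.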